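On the left of `C[N+:8](C)([C@@H:2](c1ccncc1)[CH:7]=[CH2:6])[O-:9]>>C[N:8](C)[O:9][CH2:6]/[CH:7]=[CH:2]\c1ccncc1` stands one molecule, and the groups on its reacting atoms can be read straight off the drawing. N8 carries a positive formal charge and four groups: two methyl groups, O9 and C2. O9 carries a negative formal charge and is bonded to N8 alone. C2 is a stereocentre with four different groups: a hydrogen, N8, a pyridine ring joined through the carbon opposite the ring nitrogen, and a vinyl group. In that vinyl group, C7 is the inner carbon, and C6 is the methylene end with its two hydrogens.

The step drawn here, read from left to right, is a [2,3]-Meisenheimer rearrangement of an allylic amine oxide.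

In the product `C[N:8](C)[O:9][CH2:6]/[CH:7]=[CH:2]\c1ccncc1`, C6-O9 forms and C2-N8 breaks, while C7-C2 rises to a double bond and C6-C7 drops to a single bond. The formal charges are gone: N8 is a neutral amine nitrogen, O9 links it to the new methylene end, and C2 is now a doubly bonded carbon bearing the pyridine ring and its hydrogen.

In this class one molecule passes through the saddle point; its barriers here are measured from the reactant at its lowest located minimum, at B3LYP-D3(BJ)/def2-SVP, gas phase, on that level's own geometries and harmonic frequencies. Vibrations keep half a quantum each even at absolute zero: the zero-point energy; its change on the way to the saddle point goes into the barrier. A barrier of 9.7 kcal/mol with zero-point energy stands beside this step's electronic barrier of 10.5 kcal/mol: the correction is -0.8 kcal/mol. 91 of this class's steps give a median correction of -1.5 kcal/mol; their middle four fifths span -1.9 kcal/mol to -0.9 kcal/mol; the step told here lies over that range. Taking 1.5 kcal/mol off the electronic barrier of each of these steps gave the one with zero-point energy to within 0.6 kcal/mol in at least four cases in five: the margin to keep. Here: 9.0 kcal/mol with the median correction, 9.7 kcal/mol by the calculation: 0.7 kcal/mol apart, outside the margin. This step's electronic barrier is better taken from ωB97M-V/def2-TZVP, which on the same geometries gives 21.9 kcal/mol.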